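Both reactions start from the same alkyne, `[CH:8]#[C:2]C(F)(F)F`, and differ in the diazo partner alone: `CC[CH:5]=[N+:9]=[N-:7]` carries an ethyl group and `[N-:7]=[N+:9]=[CH:5]c1ccccc1` carries a phenyl group. That group sits on C5, the diazo carbon, and C5 gains a bond in the reaction. The new C5-C2 bond joins it to the alkyne carbon that bears the trifluoromethyl group. The new N7-C8 bond forms at the other end, to the alkyne carbon that bears hydrogen. These two bonds close a five-membered ring, drawn as `CC[C@H]1N=NC=C1C(F)(F)F` for the ethyl member.

From these structures the forecaster reasoned that a phenyl group would conjugate with the diazo unit and stabilise the reactant. It expected part of that conjugation to be lost once C5 pyramidalized on the way to the transition state. The forecaster pictured the ethyl compound as a weakly stabilized dipole that would bend easily. It reasoned too that the phenyl group would get in the way at the forming C5-C2 bond. The forecaster concluded that the ethyl member would have the lower barrier, and it guessed how wide the gap would be.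

What follows is electronic energy at ωB97M-V/def2-TZVP on geometries from B3LYP-D3(BJ)/def2-SVP in the gas phase wherever nothing else is named, with each barrier counted from the separated molecules. The blind forecast that the ethyl member would have the lower barrier holds: the barrier in electronic energy above the separated molecules at ωB97M-V/def2-TZVP//B3LYP-D3(BJ)/def2-SVP in the gas phase for the ethyl member, 6.6 kcal/mol, is lower than that for the phenyl member, 10.2 kcal/mol. On the width of that gap, the blind forecast of 2.5 kcal/mol for the gap by which the ethyl member would lie below the other, both barriers taken in electronic energy above the separated molecules at ωB97M-V/def2-TZVP//B3LYP-D3(BJ)/def2-SVP in the gas phase, came out 1.1 kcal/mol too small, which counts as a hit.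

Read from one member to the other, the barrier in electronic energy above the separated molecules at ωB97M-V/def2-TZVP//B3LYP-D3(BJ)/def2-SVP in the gas phase of the ethyl member lies 3.6 kcal/mol below that of the phenyl member. A second pair of barriers stands beside these: the barrier in electronic energy above the separated molecules at B3LYP-D3(BJ)/def2-SVP in the gas phase for the phenyl member, 6.4 kcal/mol, is higher than that for the ethyl member, 2.6 kcal/mol. Then the end point of the step: the reaction energy in electronic energy between the separate, relaxed molecules of the two sides at ωB97M-V/def2-TZVP//B3LYP-D3(BJ)/def2-SVP in the gas phase for the ethyl member, -64.9 kcal/mol, is lower than that for the phenyl member, -57.7 kcal/mol.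

Now the transition states, one bond at a time. By bond order is meant the Wiberg bond order in the IAO basis, at B3LYP-D3(BJ)/def2-SVP. The transition state is early in both members. C5 carries the changed group, and C5-C2 is the bond to ask about. For the two new bonds, the two members are about the same in the C5-C2 distance, the share of its change in bond order that C5-C2 has made and the share of its change in bond order that N7-C8 has made, all at the transition state. At the transition state of the phenyl member, C5-C2 and N7-C8 are about equally far along.

The other new bond is N7-C8, at the terminal nitrogen of the diazo unit. N7-C8 at the transition state of the ethyl member, 2.36 Å, is longer than that bond at the transition state of the phenyl member, 2.29 Å. Does that distance go along with the barrier in this pair?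

In this pair the lower barrier in electronic energy above the separated molecules at ωB97M-V/def2-TZVP//B3LYP-D3(BJ)/def2-SVP in the gas phase goes with the longer N7-C8 distance at the transition state.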